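I start with the bonds, and I read them off the reaction as drawn: `C/[N+:1]([O-:3])=[CH:5]/C#N.C/[N:4]=[CH:6]/CC(F)(F)F>>C[N:1]1[O:3][N:4](C)[C@H:6](CC(F)(F)F)[C@@H:5]1C#N`. C5-C6 forms. O3-N4 forms. That makes two new bonds, one between the two carbons and one between the oxygen and the imine nitrogen. C5-N1 drops to a single bond. C6-N4 drops to a single bond. Now I walk round the product. N1 is joined to O3, O3 to N4, N4 to C6, C6 to C5, and C5 back to N1, so a ring of five atoms closes. It holds two nitrogens, one oxygen and two carbons. C5 carries the cyano group. C6 carries the trifluoroethyl chain. N1 and N4 each keep their methyl group. The formal charges on N1 and O3 are gone in the product.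

As drawn, from left to right, this step is a 1,3-dipolar cycloaddition of a nitrone to an imine. This way round is one of two ways in which these two partners could add; calculation alone does not settle which way such partners take in an experiment.

The saddle point has a shape I can state. The reacting atoms form a ring of five atoms, and the shape is endo, with the methyl group on N4 pointing to the side of N1.

Now I put my questions. How high is this saddle point? From where do I count it? How far does the number move when the method changes and the structures stay? Where does the step end?

I need one convention to begin: here the level is ωB97M-V/def2-TZVP//B3LYP-D3(BJ)/def2-SVP in the gas phase, energies are told in electronic energy and a barrier is measured from the separated molecules, save where something else is named. This saddle point has a 30.5 kcal/mol barrier in electronic energy above the separated molecules at ωB97M-V/def2-TZVP//B3LYP-D3(BJ)/def2-SVP in the gas phase. I commit to that as my reference number.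

Next comes the starting point. The two partners also form a complex, and that minimum is a zero of its own. The same saddle point has a 34.7 kcal/mol barrier in electronic energy above the complex of the two partners at ωB97M-V/def2-TZVP//B3LYP-D3(BJ)/def2-SVP in the gas phase. I keep both numbers, since both describe one structure.

How far apart do the two zeros lie? Counted from the complex of the two partners the barrier in electronic energy at B3LYP-D3(BJ)/def2-SVP in the gas phase is 6.4 kcal/mol higher than counted from the separated molecules. Keep basis-set superposition in mind: with a double-zeta basis, partners that sit close use each other's basis functions, so the complex and the saddle point both come out a few kcal/mol too low relative to the separated molecules.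

I go back to one zero and turn to the level of theory. Level after level on the same structures (the saddle point and the minima on both sides, from B3LYP-D3(BJ)/def2-SVP), the barrier in electronic energy above the separated molecules in the gas phase reads 25.6 kcal/mol at B3LYP-D3(BJ)/def2-SVP, 31.7 kcal/mol at B3LYP-D3(BJ)/def2-TZVP, 32.3 kcal/mol at M06-2X/def2-TZVP, 32.6 kcal/mol at ωB97X-D/def2-TZVP and 30.5 kcal/mol at ωB97M-V/def2-TZVP. I take the shifts one at a time. From B3LYP-D3(BJ)/def2-SVP to B3LYP-D3(BJ)/def2-TZVP//B3LYP-D3(BJ)/def2-SVP the barrier, counted from the separated molecules, rises by 6.1 kcal/mol; both barriers are in electronic energy in the gas phase. Next, from B3LYP-D3(BJ)/def2-SVP to M06-2X/def2-TZVP//B3LYP-D3(BJ)/def2-SVP the barrier, counted from the separated molecules, rises by 6.7 kcal/mol; both barriers are in electronic energy in the gas phase. Then, from B3LYP-D3(BJ)/def2-SVP to ωB97X-D/def2-TZVP//B3LYP-D3(BJ)/def2-SVP the barrier, counted from the separated molecules, rises by 7.0 kcal/mol; both barriers are in electronic energy in the gas phase.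

The surrounding medium is the last thing I vary. At B3LYP-D3(BJ)/def2-SVP, in electronic energy, a conductor-like polarizable continuum model of toluene in place of the gas phase moves the barrier, counted from the separated molecules, by 0.9 kcal/mol: the two values count as about the same. With a second model of that solvent, at B3LYP-D3(BJ)/def2-SVP, in electronic energy, the SMD (solvation model based on density) continuum model of toluene in place of the gas phase raises the barrier, counted from the separated molecules, by 1.7 kcal/mol. With another solvent, at B3LYP-D3(BJ)/def2-SVP, in electronic energy, a conductor-like polarizable continuum model of acetonitrile in place of the gas phase raises the barrier, counted from the separated molecules, by 1.4 kcal/mol.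

That leaves the end of the path, the ring itself. The step has a 14.9 kcal/mol reaction energy in electronic energy between the minima at the two ends of the path at B3LYP-D3(BJ)/def2-SVP in the gas phase. It also has a 7.7 kcal/mol reaction energy in electronic energy between the minima at the two ends of the path at ωB97M-V/def2-TZVP//B3LYP-D3(BJ)/def2-SVP in the gas phase.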